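`c1ccc(-c2sc3n[n:9][c:1](-[c:3]4[cH:4]ccc[c:7]4[Br:5])[n:6]3[n:8]2)cc1` You asked me one thing: how tall is the barrier for turning the ring on C3-C1? The source of energies and geometries is a neural network potential named OrbMol v2. To find the moving part, start at the far end, at the plain phenyl ring. It hangs on a carbon of a five-membered ring that holds sulfur and N8. From N8, step to N6, the atom that this ring shares with another five-membered ring. From N6, step to C1, which is also bonded to N9. The bond C3-C1 then leads out to a benzene ring, and that whole ring is what moves. What happens here is a biaryl-type turn through the plane. Of the four atoms beside the axis, N6 belongs to a fused ring, N9 is bare, C7 bears a bromine and C4 bears a hydrogen. Going through the plane brings C7 past N9 and C4 past N6.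

The forecaster, seeing only the drawing and the motion, first noted that C1 sat in a five-membered ring, whose wide outward angles splayed its neighbours away from the incoming benzene ring, and judged the crowding milder than between six-membered rings. In the flat form at issue the large bromine pointed at N9, which carried no hydrogen and only an in-plane lone pair, so the forecaster saw little true bulk there, yet reckoned that the electron belt of the bromine repelled that lone pair at a contact well inside the contact radii. On the other side H4 faced N6 and reached toward the lone pair of N8, a weakly attractive contact that seemed to pay for part of the flattening. Conjugation between the rings also pulled toward flatness, the electron-poor fused system accepting density well, but the forecaster judged that neither effect beat the bromine contact at the minimum, and so pictured a start clearly twisted, though short of a right-angle arrangement. Going flat then had to cost that repulsion, eased somewhat by in-plane bending of the C3-C1 bond and by wider angles at C3, with conjugation and the hydrogen contact giving some back. That reasoning pointed to a modest barrier. The distant phenyl on the ring with sulfur was set aside as a bystander.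

Now to what the calculation found, beginning with the shape along the path. The twist about C3-C1 is about 50° in the form it leaves, 1° at the saddle and about 55° in the form it reaches. The torsion angle C7-C3-C1-N6 is 179° at the saddle. Set the forecast beside this. The guess for the twist at the start, 53°, lay about 3° too wide. Look next at the atoms that meet. Where C7 passes N9, Br5···N9 closes to 3.02 Å at the saddle point, and where C4 passes N6, the nearest approach is H4···N8 at 2.21 Å. The joint itself comes next. C3-C1 keeps the value 1.47 Å from start to end. At the transition state the angle C3-C1-N6 comes to 125°; it is 123° in the form it leaves and 124° in the form it reaches.

Now for your answer. Numbers mean gas-phase electronic energy, counted from the starting minimum. The path crosses a saddle point 2.4 kcal/mol above the start. The path began from one initial conformer. For the barrier the guess came to 4.5 kcal/mol, 2.1 kcal/mol too high. The potential was fitted to ωB97M-V with def2-TZVPD. The end lies at 0.1 kcal/mol against the start, which counts as level. A second flat form, C7 beside N6, was left out.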